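Five atoms make up the ring in which the bonds change: in `CC[N+:7](=[CH2:8])[O-:4].C[C:3](C(F)(F)F)=[CH2:5]>>CC[N:7]1[CH2:8][CH2:5][C@@:3](C)(C(F)(F)F)[O:4]1`, C8, N7 and O4 come from one molecule, C3 and C5 from the other. As drawn, from left to right, this step is a 1,3-dipolar cycloaddition of a nitrone to an alkene. Two bonds form, C8-C5 and O4-C3. As drawn, C8-N7 and C5-C3 each drop to a single bond. The product carries a new five-membered ring, with the methyl and trifluoromethyl groups both on C3 and the ethyl group on N7. The saddle point of this path is exo, with methyl as the reference group.

How high does this saddle point stand above the two molecules? And how does that single height change when one alters the kind of energy, the level of theory or the medium? An answer in numbers needs a convention. Barriers are counted from the separated molecules; unless something else is named they are given in electronic energy, in the gas phase, at ωB97M-V/def2-TZVP//B3LYP-D3(BJ)/def2-SVP. For this saddle point, the calculation finds a barrier of 10.5 kcal/mol in electronic energy above the separated molecules at ωB97M-V/def2-TZVP//B3LYP-D3(BJ)/def2-SVP in the gas phase.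

Now the kinds of energy, one after the other. Vibration enters with a barrier of 11.6 kcal/mol in electronic energy with zero-point energy above the separated molecules at ωB97M-V/def2-TZVP//B3LYP-D3(BJ)/def2-SVP in the gas phase. The same comparison can be made on the geometry's own level: going from electronic energy to electronic energy with zero-point energy at B3LYP-D3(BJ)/def2-SVP in the gas phase raises the barrier, counted from the separated molecules, by 1.1 kcal/mol. The next kind yields a barrier of 11.1 kcal/mol in enthalpy above the separated molecules at ωB97M-V/def2-TZVP//B3LYP-D3(BJ)/def2-SVP in the gas phase.

The free energy of activation is the free-energy difference between the transition state and the reactants in their chosen standard state. The calculation arrives at a barrier of 24.4 kcal/mol in free energy (harmonic, 1 atm) above the separated molecules at ωB97M-V/def2-TZVP//B3LYP-D3(BJ)/def2-SVP in the gas phase. Treating the low vibrational modes differently gives a barrier of 25.0 kcal/mol in free energy (low modes after Grimme, 1 atm) above the separated molecules at ωB97M-V/def2-TZVP//B3LYP-D3(BJ)/def2-SVP in the gas phase. The standard state is the last choice of this kind, and the two treatments then give a barrier of 22.6 kcal/mol in free energy (harmonic, 1 M) above the separated molecules at ωB97M-V/def2-TZVP//B3LYP-D3(BJ)/def2-SVP in the gas phase and a barrier of 23.1 kcal/mol in free energy (low modes after Grimme, 1 M) above the separated molecules at ωB97M-V/def2-TZVP//B3LYP-D3(BJ)/def2-SVP in the gas phase. On the geometry's own level, going from electronic energy to free energy (harmonic, 1 M) at B3LYP-D3(BJ)/def2-SVP in the gas phase raises the barrier, counted from the separated molecules, by 12.1 kcal/mol.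

What happens when the geometries stay and the level of theory is exchanged? On the geometries optimised at B3LYP-D3(BJ)/def2-SVP, the saddle point's and those of the minima on both sides, the barrier in electronic energy above the separated molecules in the gas phase comes to 4.5 kcal/mol at B3LYP-D3(BJ)/def2-SVP, 11.3 kcal/mol at M06-2X/def2-TZVP, 8.8 kcal/mol at PBE0-D3(BJ)/def2-TZVP, 7.0 kcal/mol at ωB97X-D/def2-SVP and 10.5 kcal/mol at ωB97M-V/def2-TZVP. Each of these can be placed beside the starting level. Set against B3LYP-D3(BJ)/def2-SVP, M06-2X/def2-TZVP//B3LYP-D3(BJ)/def2-SVP raises the barrier, counted from the separated molecules, by 6.8 kcal/mol, both in electronic energy in the gas phase. In the same way, set against B3LYP-D3(BJ)/def2-SVP, PBE0-D3(BJ)/def2-TZVP//B3LYP-D3(BJ)/def2-SVP raises the barrier, counted from the separated molecules, by 4.3 kcal/mol, both in electronic energy in the gas phase. Likewise, set against B3LYP-D3(BJ)/def2-SVP, ωB97X-D/def2-SVP//B3LYP-D3(BJ)/def2-SVP raises the barrier, counted from the separated molecules, by 2.5 kcal/mol, both in electronic energy in the gas phase.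

The medium is varied last. Going from the gas phase to a conductor-like polarizable continuum model of toluene at B3LYP-D3(BJ)/def2-SVP, in electronic energy, raises the barrier, counted from the separated molecules, by 1.2 kcal/mol. Next, going from the gas phase to the SMD (solvation model based on density) continuum model of toluene at B3LYP-D3(BJ)/def2-SVP, in electronic energy, moves the barrier, counted from the separated molecules, by 0.8 kcal/mol, which counts as about the same. Finally, going from the gas phase to a conductor-like polarizable continuum model of acetonitrile at B3LYP-D3(BJ)/def2-SVP, in electronic energy, raises the barrier, counted from the separated molecules, by 2.2 kcal/mol.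

Where does the step lead? The path shows a reaction energy in electronic energy between the minima at the two ends of the path at B3LYP-D3(BJ)/def2-SVP in the gas phase that comes to -27.2 kcal/mol. The step shows a reaction energy in electronic energy between the minima at the two ends of the path at ωB97M-V/def2-TZVP//B3LYP-D3(BJ)/def2-SVP in the gas phase that comes to -32.7 kcal/mol.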